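`[CH:1]#[N+:4][NH-:5].C/[CH:3]=[CH:7]\C#N`

Start with what has to be made and broken among C1, N4, N5, C3 and C7, as the reaction is drawn: `[CH:1]#[N+:4][NH-:5].C/[CH:3]=[CH:7]\C#N>>C[C@@H:3]1[NH:5][N:4]=[CH:1][C@@H:7]1C#N`. As drawn, from left to right, this step is a 1,3-dipolar cycloaddition of a nitrile imine to an alkene.

The nitrile imine is a bare three-atom chain. C1 carries one hydrogen and is triply bonded to N4, N4 is singly bonded to N5, and N5 carries one hydrogen. N4 bears a formal plus charge and N5 a formal minus charge, which leaves the molecule neutral overall. No other group sits on that chain. In the alkene, C3 and C7 are joined by the double bond, and each carries one hydrogen. C3 also carries a methyl group and C7 a cyano group, and the drawing puts these two groups on the same side of the double bond.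

Two bonds form. C1-C7 joins the carbon end of the nitrile imine to the alkene carbon bearing the cyano group, and N5-C3 joins the nitrogen end to the alkene carbon bearing the methyl group. No bond breaks outright. C1-N4, a triple bond as drawn, drops to a double bond, and C7-C3 drops to a single bond.

The product is a neutral five-membered ring, closed by the two new bonds, with no formal charge left on N4 or N5. C3 now bears the methyl group and a hydrogen, C7 the cyano group and a hydrogen, and both are drawn as defined stereocentres. N5 and C1 each keep their hydrogen.

Gas phase, electronic energies, barriers from the separated molecules; the geometries come from B3LYP-D3(BJ)/def2-SVP. -1.0 kcal/mol: by so much this step's barrier moves from M06-2X/def2-TZVP, 7.8 kcal/mol, to ωB97M-V/def2-TZVP, 6.8 kcal/mol. That move has a median of -1.2 kcal/mol in its class (173 steps computed alike) and runs from -1.7 kcal/mol to -0.7 kcal/mol in eight of ten: this step lies inside that span. A next step of this class computed alike: its barrier at M06-2X/def2-TZVP plus the class's median, give or take 0.5 kcal/mol, is what to expect at ωB97M-V/def2-TZVP: it held in eight of ten or more of these steps. On this step itself 7.8 kcal/mol with the median added gives 6.6 kcal/mol, 0.2 kcal/mol from the 6.8 kcal/mol at ωB97M-V/def2-TZVP: within that allowance; taken as it is, the barrier at M06-2X/def2-TZVP misses that at ωB97M-V/def2-TZVP by 1.0 kcal/mol; this step is one of the 173 steps counted.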